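`C[C:8](=O)[O:3]/[C:7](C)=[C:2](/CC#N)[C:5](C(F)(F)F)=[O:4]`

O4-C8 has to form and O3-C8 has to break: the acetyl carbon C8 leaves O3 and ends up on O4. The acetyl group keeps its own methyl group and its own carbonyl oxygen, and it moves as a unit from one oxygen to the other.

The reactant is `C[C:8](=O)[O:3]/[C:7](C)=[C:2](/CC#N)[C:5](C(F)(F)F)=[O:4]`. Its reacting atoms make a chain that runs O3, C7, C2, C5, O4, with C8 attached at the O3 end. O3 is the ester oxygen, singly bonded to both C8 and C7. C7 carries a methyl group and is double-bonded to C2. C2, the middle carbon of the chain, carries a cyanomethyl group and is singly bonded to C5. C5 carries a trifluoromethyl group and is a ketone carbon, with O4 as its carbonyl oxygen.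

The chain is rewritten in the same step. C5-C2 rises to a double bond, and C7-O3 rises to a double bond. O4-C5 drops to a single bond, and C2-C7 drops to a single bond.

The product is `C[C:8](=O)[O:4]/[C:5](C(F)(F)F)=[C:2](/CC#N)[C:7](C)=[O:3]`. Every substituent stays on its carbon. The trifluoromethyl group remains on C5, which now bears the ester oxygen O4 and is double-bonded to C2. The methyl group remains on C7, which is now the ketone carbon, with O3 as its carbonyl oxygen. The cyanomethyl group remains on C2. In the reactant, the methyl group stands on the carbon bearing the ester oxygen and the trifluoromethyl group on the ketone carbon; in the product, these two places are exchanged.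

As drawn, this reaction is a 1,5-shift of an acyl group between the two oxygens of an enol ester of a 1,3-dicarbonyl compound; a card of that class is counted over 35 such reactions that we have computed ourselves, each with a path that joins its two ends; all of them start from an enol formate, acetate or other ester formed at the acetyl group of a 1,3-diketone, or an enol acetate formed at the formyl group of a 3-oxoaldehyde, and have 14 to 23 non-hydrogen atoms in all; the same holds of this reaction, which is not one of them. At ωB97M-V/def2-TZVP//B3LYP-D3(BJ)/def2-SVP in the gas phase, all energies are electronic; a barrier counts from the minimum at the reactant end of the path. Eight of ten barriers of the card lie between 12.4 kcal/mol and 16.6 kcal/mol; the median, 14.5 kcal/mol, is the estimate for this reaction. As an estimate for a member left out, the median of the others has a mean absolute error of 1.1 kcal/mol; for 77% of the members it lies within two kcal/mol. This reaction's calculated barrier is 14.1 kcal/mol. This barrier lies inside the span in which eight of ten of the card's barriers lie. The estimate is 0.4 kcal/mol too high; this miss is smaller than the card's mean error, 1.1 kcal/mol. At the saddle point, O4-C8 measures 1.67 Å to 1.78 Å in eight of ten of the card's reactions; the estimate, their median, is 1.75 Å, the calculated length 1.77 Å, 0.02 Å apart; O3-C8 measures 1.68 Å to 1.80 Å in eight of ten of the card's reactions; the estimate, their median, is 1.76 Å, the calculated length 1.79 Å, 0.03 Å apart. By how far its bonds have changed, this is a central transition state.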